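Read from left to right, `C=[C:9](C[C:3](C)=[C:6](N)N)[O:8]C>>C=[C:9]1C[C@@:3]1(C)[C:6](N)(N)[O:8]C` starts from an open chain in which two amino groups sit on C6, a methyl group sits on C3, and C9 carries the methoxy oxygen O8 and a terminal methylene group. The bonds that change in this step: a carbon-carbon bond forms, a carbon-oxygen bond forms, a carbon-oxygen bond breaks and a carbon-carbon double bond becomes a single bond; the members of its class, steps that start from one molecule, drawn from a public data set and recomputed here, share this pattern. For the class it counts which bonds change and which of them share an atom, nothing else in the molecule; no member has more than 10 non-hydrogen atoms. The reactant is a neutral molecule with two carbon-carbon double bonds, and a single methylene carbon stands between them, linking C9 to C3. C3 and C6 are the two ends of one double bond, and C9 is an end of the other. O8 is an ether oxygen, bonded to C9 and to a methyl carbon. None of the four reacting atoms carries a hydrogen atom. In the step, C9-O8 breaks and C6-O8 forms, which takes the oxygen and its methyl group from C9 to C6. C9-C3 forms between two carbons already linked through the methylene carbon, and C6-C3 drops to a single bond. At the saddle point the reacting atoms C9, C3, C6 and O8 form a ring of four atoms. The product `C=[C:9]1C[C@@:3]1(C)[C:6](N)(N)[O:8]C` holds a new three-membered carbon ring, made of C9, C3 and the methylene carbon between them. C9 bears an exocyclic methylene group in this ring, C3 is a stereocentre bearing the methyl group and C6, and C6 is a saturated carbon bearing two amino groups and the methoxy group. Geometries from B3LYP-D3(BJ)/def2-SVP; on them electronic energies in the gas phase, barriers from the minimum at the reactant end of the path. Between B3LYP/def2-SVP and B3LYP-D3(BJ)/def2-SVP this step's barrier moves by -0.2 kcal/mol: from 65.3 kcal/mol to 65.1 kcal/mol. Of its class 125 steps are computed alike: for them that move has a median of -0.6 kcal/mol, and eight of ten lie between -1.5 kcal/mol and +0.1 kcal/mol: this step lies inside that span. A median move of -0.6 kcal/mol is less than the scatter around it: the allowance counts for more than the median; take the barrier at B3LYP/def2-SVP of a next step computed alike and add the median of its class; the barrier at B3LYP-D3(BJ)/def2-SVP should lie within 0.9 kcal/mol of that: it held in eight of ten or more of these steps. For this step the sum of 65.3 kcal/mol and the median is 64.7 kcal/mol; the barrier at B3LYP-D3(BJ)/def2-SVP is 65.1 kcal/mol, 0.4 kcal/mol away, within the allowance; without the median the distance is 0.2 kcal/mol; for this one step adding the median widens the miss. This step is itself among the 125 steps counted.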